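`C[CH:6]([OH:7])[C:5](=O)[O:3][CH:8]=[O:10]`

C6 bears a methyl group, one hydrogen and the hydroxyl group O7-H7, and it stands next to the carbonyl carbon C5, which O3 links to the formyl carbon C8: `C[CH:6]([OH:7])[C:5](=O)[O:3][CH:8]=[O:10]>>C[CH:6]=[O:7].O=[C:5]1[O:3][CH:8]1[OH:10]`. What changes in this step is this: a carbon-carbon bond forms, a hydrogen-oxygen bond forms, a carbon-carbon bond breaks, a hydrogen-oxygen bond breaks, a carbon-oxygen single bond becomes a double bond and a carbon-oxygen double bond becomes a single bond; the class of this step holds steps that start from one molecule, taken from two public data sets and computed anew, that share one pattern of such changes with it. Membership goes by the changing bonds and by which of them share an atom, not by what else the molecule bears; the largest member has 10 non-hydrogen atoms.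

The starting molecule is a mixed anhydride of lactic acid and formic acid, with a carbonyl group on each side of O3. Two bonds break in the step: C6-C5, between the alcohol carbon and the carbonyl carbon, and O7-H7 of the hydroxyl group. C6-O7 rises to a double bond. C6 is now the carbonyl carbon of acetaldehyde, one of the two products. At the other end of the molecule, C8-O10 drops to a single bond. H7 passes to O10, where the new O10-H7 bond forms. The second product is a three-membered lactone with a hydroxyl group on the ring. Its ring is C5, O3 and C8, closed by the new bond C5-C8, and C8 now bears the hydroxyl group and one hydrogen. At the saddle point six of the seven named atoms form a ring, and the seventh lies outside it.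

Gas phase, electronic energies, barriers from the minimum at the reactant end of the path; the geometries come from B3LYP-D3(BJ)/def2-SVP. This step's barrier reads 72.8 kcal/mol at B3LYP/def2-SVP and 72.6 kcal/mol at B3LYP-D3(BJ)/def2-SVP, a move by -0.2 kcal/mol. For that change the class's median is -0.9 kcal/mol over 178 steps computed alike; eight of ten lie between -1.9 kcal/mol and 0.0 kcal/mol; this step lies inside that span. The class's median move, -0.9 kcal/mol, is smaller than the allowance, so it is the allowance that counts; for a next step computed alike expect the barrier at B3LYP-D3(BJ)/def2-SVP within 1.0 kcal/mol of its barrier at B3LYP/def2-SVP plus the class's median: eight of ten or more of the counted steps lay inside. Taken as it is, this step's barrier at B3LYP/def2-SVP misses the one at B3LYP-D3(BJ)/def2-SVP by 0.2 kcal/mol; with the median added it reads 71.9 kcal/mol and misses by 0.7 kcal/mol: within the allowance; for this one step adding the median widens the miss. The 178 steps counted include this step.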